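Which bonds have to be made and broken in the step `CC(C)(C)O[C:9]1=[CH:1][C@H:5](C)[O:2]1>>CC(C)(C)O[C:9](/[CH:1]=[CH:5]/C)=[O:2]`?

The step drawn here, read from left to right, is a four-electron ring opening of a 2H-oxete.

O2-C5 breaks, and the product joins no two atoms that were unjoined in the reactant. O2-C9 rises to a double bond, C1-C5 rises to a double bond, and C9-C1 drops to a single bond. The reactant, `CC(C)(C)O[C:9]1=[CH:1][C@H:5](C)[O:2]1`, is a four-membered ring of O2, C9, C1 and C5, with its double bond between C9 and C1. C9 carries a tert-butoxy group as well as O2. C1 carries one hydrogen. C5 is a stereocentre and carries a methyl group and one hydrogen. The product, `CC(C)(C)O[C:9](/[CH:1]=[CH:5]/C)=[O:2]`, is an open-chain tert-butyl ester, in which C9 is the carbonyl carbon and O2 the carbonyl oxygen. C9 and the methyl group stand trans across the new alkene, and C5 is a stereocentre no longer.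

The barriers told here are electronic energies, all at B3LYP-D3(BJ)/def2-SVP; no structure was relaxed in a solvent model: each such model acts on the gas-phase geometries as they are; the zero of every barrier is the reactant at its lowest located minimum.

This step has a barrier of 17.7 kcal/mol in the gas phase and one of 16.9 kcal/mol in a conductor-like polarizable continuum model of toluene, and the shift is -0.8 kcal/mol.

In the class as counted, 318 steps, the shifts centre on a median of -0.9 kcal/mol, with eight of ten inside -1.3 kcal/mol to -0.4 kcal/mol; this step belongs to those counted and lies within that span.

Turning to a further step of this class, take 0.9 kcal/mol off its barrier in the gas phase to estimate the one in the conductor-like model of toluene; the margin on that is 0.5 kcal/mol, the farthest that the span runs from its median; no error of a continuum model is in that margin, only the spread of the shift; with 0.5 kcal/mol of margin on 0.9 kcal/mol, eight cases of ten share the sign of the shift, while its size runs from -1.3 kcal/mol to -0.4 kcal/mol.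

For the step at hand, 17.7 kcal/mol less 0.9 kcal/mol gives 16.8 kcal/mol; the barrier computed in the conductor-like model of toluene is 16.9 kcal/mol; the gap, 0.1 kcal/mol, lies inside the margin; with nothing taken off the gap would be 0.8 kcal/mol.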